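I start with what is drawn. The azide is `COC(=O)[N:1]=[N+:9]=[N-:2]`, with the ester group on N1. One alkene is `COC(=O)O[CH:4]=[C:5](C)C`: C5 carries two methyl groups, and C4 carries a hydrogen and the methoxycarbonyloxy group, joined through its oxygen. The other alkene is `CC[CH:4]=[C:5](C)C`: C5 again carries two methyl groups, and C4 carries a hydrogen and an ethyl group. The one change sits on C4, an atom that gains a bond. I write the reaction out: `COC(=O)[N:1]=[N+:9]=[N-:2].COC(=O)O[CH:4]=[C:5](C)C>>COC(=O)O[C@@H:4]1[N:2]=[N:9][N:1](C(=O)OC)[C:5]1(C)C`. N1-C5 forms and N2-C4 forms in the same step. N9 is the central nitrogen of the azide and gains no new partner. The product is a ring of five atoms.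

From these structures the forecaster reasoned that the ester group on N1 would make the azide an electron-poor partner. It reasoned that the ethyl group would do little to polarize the alkene. The forecaster expected the oxygen on C4 to feed density into the double bond and concentrate it on C5. That carbon should then attack N1, which the forecaster mistook for the electrophilic end (in an azide that is the terminal nitrogen, N2), and the oxygen should stabilize a partial positive charge at C4. The forecaster concluded that the methoxycarbonyloxy member would have the lower barrier, and it guessed a size for the gap.

The setting, unless another is named: electronic energy, ωB97M-V/def2-TZVP//B3LYP-D3(BJ)/def2-SVP, the gas phase, with a barrier measured from the separated molecules. The blind forecast that the methoxycarbonyloxy member would have the lower barrier does not hold: the barrier in electronic energy above the separated molecules at ωB97M-V/def2-TZVP//B3LYP-D3(BJ)/def2-SVP in the gas phase for the methoxycarbonyloxy member, 22.1 kcal/mol, is higher than that for the ethyl member, 19.5 kcal/mol. On the size of the gap, the blind forecast of 2.5 kcal/mol for the gap by which the methoxycarbonyloxy member would lie below the other, both barriers taken in electronic energy above the separated molecules at ωB97M-V/def2-TZVP//B3LYP-D3(BJ)/def2-SVP in the gas phase, came out 5.1 kcal/mol too large. Going from the ethyl member to the methoxycarbonyloxy member, the barrier in electronic energy above the separated molecules at ωB97M-V/def2-TZVP//B3LYP-D3(BJ)/def2-SVP in the gas phase of the methoxycarbonyloxy member lies 2.6 kcal/mol above that of the ethyl member.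

I turn to the transition states. The group stands on C4. The bond I ask about next is N2-C4. The calculation has N2-C4 measuring 2.17 Å at the transition state of the ethyl member, and beside it N2-C4 measuring 2.14 Å at the transition state of the methoxycarbonyloxy member. Now I take the other forming bond. N1-C5 at the transition state of the methoxycarbonyloxy member, 2.21 Å, is shorter than that bond at the transition state of the ethyl member, 2.26 Å. I note the position on the path. The transition state is early in both members.

How evenly do the two bonds change? By bond order is meant the Wiberg bond order in the IAO basis, at B3LYP-D3(BJ)/def2-SVP. The two members are about the same in the share of its change in bond order that N1-C5 has made and the share of its change in bond order that N2-C4 has made, all at the transition state.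

Where does the step end? The reaction energy in electronic energy between the separate, relaxed molecules of the two sides at ωB97M-V/def2-TZVP//B3LYP-D3(BJ)/def2-SVP in the gas phase for the ethyl member, -34.2 kcal/mol, is lower than that for the methoxycarbonyloxy member, -32.0 kcal/mol.

I take one more look at the same pair. The barrier in electronic energy above the separated molecules at B3LYP-D3(BJ)/def2-SVP in the gas phase for the ethyl member, 11.8 kcal/mol, is lower than that for the methoxycarbonyloxy member, 14.4 kcal/mol.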